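The bonds to make and break can be read from the labels in `N#CC[N:1]=[N+:3]=[N-:9].CCO[C:8](C)=[CH2:5]>>CCO[C@@:8]1(C)[N:9]=[N:3][N:1](CC#N)[CH2:5]1`: two bonds have to be made, N1-C5 and N9-C8, and no bond has to be broken outright. As drawn, from left to right, this step is a 1,3-dipolar cycloaddition of an azide to an alkene. The azide is a chain of three nitrogens. N1 is the nitrogen that carries the substituent, a methylene group with a cyano group on it. N3 is the middle nitrogen and is drawn with a formal plus charge. N9 is the bare end of the chain and is drawn with a formal minus charge. The alkene has two different carbons. C5 is a methylene end with two hydrogens and nothing else on it. C8 carries an ethoxy group, joined through its oxygen, and a methyl group, and it has no hydrogen. The pairing in the drawing joins the substituted nitrogen to the methylene end, and the bare nitrogen end to the carbon with the ethoxy group. C5-C8 drops to a single bond. N1-N3 drops to a single bond. The cyano group, the ethoxy group and the methyl group are bystanders: none of their bonds changes in the drawing. The product is a neutral five-membered ring of three nitrogens and two carbons, with the ring's double bond drawn between N3 and N9. N1 now bears C5 as well as its substituent. C8 now bears N9, C5, the ethoxy oxygen and the methyl group. C8 is drawn as a stereocentre. Both barriers are electronic energies in the gas phase, counted from the separated molecules, on geometries from B3LYP-D3(BJ)/def2-SVP. This step's barrier reads 16.2 kcal/mol at B3LYP-D3(BJ)/def2-SVP and 20.3 kcal/mol at B3LYP-D3(BJ)/def2-TZVP, a move by +4.1 kcal/mol. That move has a median of +4.2 kcal/mol in its class (443 steps computed alike) and runs from +3.4 kcal/mol to +5.3 kcal/mol in eight of ten: this step lies inside that span. What to allow for on a next step of this class computed alike: 1.1 kcal/mol around the barrier at B3LYP-D3(BJ)/def2-SVP with the class's median added, as in eight of ten or more of these steps. This step's own sum, 20.4 kcal/mol, misses its barrier at B3LYP-D3(BJ)/def2-TZVP by 0.1 kcal/mol: within the allowance.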